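Bonds to make and break, in the step on our board, `CC[C:4](/[CH:2]=[N:1]/COC)=[N+:9]=[N-:7]>>CC[c:4]1[cH:2][n:1](COC)[n:7][n:9]1`: N1-N7 has to be made, and nothing has to be broken. As drawn, from left to right, this step is a ring closure of an alpha-diazoimine to a 1,2,3-triazole.

Let us read the left side slowly. C4 carries an ethyl group and the diazo unit, with a formal plus charge on N9 and a formal minus charge on the end atom N7. C4 is also bonded to C2, and C2 is double-bonded to N1, which carries the methoxymethyl group. So N7 and N1 are the two ends that meet. On the right, C4, C2, N1, N7 and N9 make up a five-membered ring. If we draw that ring with alternating bonds, C2-C4 gains double-bond character, and N1-C2 and C4-N9 each drop to a single bond.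

The saddle point and the minima on both sides are optimised at B3LYP-D3(BJ)/def2-SVP, and every other level we use today is a single point on those geometries. How high does the saddle point stand above the reactant? How far does that number differ from level to level? And where does the product come out?

We fix our convention now: unless something else is named, an energy here is an electronic energy at B3LYP-D3(BJ)/def2-SVP in the gas phase and a barrier is counted from the reactant at its lowest located minimum. For this saddle point the calculation gives a barrier of 10.1 kcal/mol above the reactant at its lowest located minimum, in electronic energy at B3LYP-D3(BJ)/def2-SVP in the gas phase. Exchanging one basis set for another, we get a barrier of 9.0 kcal/mol above the reactant at its lowest located minimum, in electronic energy at B3LYP-D3(BJ)/6-31G(d)//B3LYP-D3(BJ)/def2-SVP in the gas phase. Going back to the earlier basis set and taking a new functional, we get a barrier of 10.5 kcal/mol above the reactant at its lowest located minimum, in electronic energy at ωB97X-D/def2-SVP//B3LYP-D3(BJ)/def2-SVP in the gas phase. With another functional and another basis set, the computed value is a barrier of 10.7 kcal/mol above the reactant at its lowest located minimum, in electronic energy at ωB97M-V/def2-TZVP//B3LYP-D3(BJ)/def2-SVP in the gas phase.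

Now the product. We begin with a reaction energy that comes to -22.2 kcal/mol between the reactant and the product, each at its lowest located minimum, in electronic energy at B3LYP-D3(BJ)/def2-SVP in the gas phase. The basis-set exchange gives a reaction energy that comes to -23.0 kcal/mol between the reactant and the product, each at its lowest located minimum, in electronic energy at B3LYP-D3(BJ)/6-31G(d)//B3LYP-D3(BJ)/def2-SVP in the gas phase. Next on the board comes a reaction energy that comes to -29.0 kcal/mol between the reactant and the product, each at its lowest located minimum, in electronic energy at ωB97X-D/def2-SVP//B3LYP-D3(BJ)/def2-SVP in the gas phase. The last entry in this column is a reaction energy that comes to -28.0 kcal/mol between the reactant and the product, each at its lowest located minimum, in electronic energy at ωB97M-V/def2-TZVP//B3LYP-D3(BJ)/def2-SVP in the gas phase.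

Let us now set each barrier against the one from the level where the geometries were found, in the same order. For the basis-set exchange, going from B3LYP-D3(BJ)/def2-SVP to B3LYP-D3(BJ)/6-31G(d)//B3LYP-D3(BJ)/def2-SVP, in electronic energy in the gas phase, lowers the barrier, counted from the reactant at its lowest located minimum, by 1.1 kcal/mol. For the next entry, going from B3LYP-D3(BJ)/def2-SVP to ωB97X-D/def2-SVP//B3LYP-D3(BJ)/def2-SVP, in electronic energy in the gas phase, moves the barrier, counted from the reactant at its lowest located minimum, by 0.4 kcal/mol: the two values count as about the same. And for the last one, going from B3LYP-D3(BJ)/def2-SVP to ωB97M-V/def2-TZVP//B3LYP-D3(BJ)/def2-SVP, in electronic energy in the gas phase, moves the barrier, counted from the reactant at its lowest located minimum, by 0.6 kcal/mol: the two values count as about the same.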